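At the reactant end of the path, before any bond has started to change, two molecules are present and no ring exists yet. The whole step, with labels on the reacting atoms, is drawn `CC(=O)[N-:4][N+:9](C)=[CH2:5].N#CC[CH:6]=[CH2:1]>>CC(=O)[N:4]1[N:9](C)[CH2:5][CH2:1][C@@H:6]1CC#N`.

The step drawn here, read from left to right, is a 1,3-dipolar cycloaddition of an azomethine imine to an alkene.

What does the azomethine imine `[CH2:5]=[N+:9](C)[N-:4]C(C)=O` hold at its reacting atoms? It holds a chain of three atoms: N4, N9 and C5. N4 has a negative formal charge and bears an acetyl group, so a carbonyl carbon is its neighbour. N9 has a positive formal charge, bears a methyl group and is joined to C5 by a double bond. C5 is a methylene end, with two hydrogens and no substituent.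

And what does the alkene `[CH2:1]=[CH:6]CC#N` hold? Its double bond joins C1 to C6. C1 is a methylene end with two hydrogens. C6 has one hydrogen and a cyanomethyl group: a methylene carbon stands on C6, and the cyano group stands on that carbon.

Which atoms meet? Each end of the three-atom chain meets one alkene carbon. C5 meets C1, and the new bond C5-C1 forms. N4 meets C6, and the new bond N4-C6 forms. So the two methylene ends become bonded to each other, and the nitrogen with the acetyl group becomes bonded to the carbon with the cyanomethyl group.

What becomes of the two double bonds? No bond breaks in the drawn step. C5-N9 drops to a single bond, and C1-C6 drops to a single bond. The bond between the two nitrogens is single on both sides as drawn. The acetyl, methyl and cyanomethyl groups stay attached where they were.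

What stands at the product end? The product `CC(=O)[N:4]1[C@@H:6](CC#N)[CH2:1][CH2:5][N:9]1C` holds a five-membered ring of two nitrogens and three carbons. The ring runs N4, N9, C5, C1, C6 and closes back on N4. The formal charges are gone: each nitrogen is neutral, with three single bonds. C6 now carries four different groups and is drawn with one configuration.

Which shape does the path pass through between these ends? The transition state of this step has the exo shape.

Energies are electronic, at B3LYP-D3(BJ)/def2-SVP in the gas phase, counted from the complex of the two partners; how far a bond has come means the share made of its change in Wiberg bond order between the path's two ends. This step's barrier is 8.5 kcal/mol and its reaction energy -36.9 kcal/mol. The saddle point in numbers: C5-C1 2.18 Å (bond order 0.37) and N4-C6 2.30 Å (bond order 0.27). On the mean the two forming bonds have come 33% of their way at the saddle point; the 120 steps of its class computed alike show a median of 31%, eight of ten between 27% and 34%: this step lies at the upper edge of that span, within a point of its end. Cut in two at their median reaction energy, -37.5 kcal/mol, these steps stand so: the more downhill half has its saddle points at a median of 31%, the other half at 32%: within a point of each other: in this class the two halves do not part; this step is of the less downhill half. Three classes, computed alike and ordered by their median reaction energies, each with that median and, behind it, the median of how far the bonds have come at its saddle points: this step's class, 120 steps: -37.5 kcal/mol, 31%; a [3,3]-sigmatropic rearrangement of an allylic cyanate or thiocyanate to an isocyanate or isothiocyanate, 162 steps: -29.8 kcal/mol, 38%; a loss of dinitrogen from a 2,5-disubstituted tetrazole to a nitrile imine, 74 steps: +20.4 kcal/mol, 68%. Within 4 points of the median of this step's class: there lie eight of ten or more of its steps, and so much a next step of the class has to allow for.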